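How does the formyl group move around this fluorinated ring, and which carbon takes it up?

Look first at the molecule as drawn, `C[C@@:7]1([CH:9]=O)[CH:4]=[CH:1][CH:5]=[C:3]1F`. It is a five-membered carbon ring. C7 is the one ring atom without a double bond, and it carries a methyl group and the formyl group, whose carbon is C9. On one side of C7 stands C3, which bears the fluorine and is double-bonded to C5. On the other side stands C4, which bears a hydrogen and is double-bonded to C1. C1 and C5 are joined by a single bond. So the formyl group has two neighbouring ring carbons to go to, and that is the fork.

One path, the shift away from the group, is drawn as `C[C@@:7]1([CH:9]=O)[CH:4]=[CH:1][CH:5]=[C:3]1F>>C[C:7]1=[C:3](F)[CH:5]=[CH:1][C@H:4]1[CH:9]=O`. Here C9-C4 forms and C9-C7 breaks. C7-C3 and C1-C5 rise to double bonds, while C4-C1 and C5-C3 drop to single bonds. In the product, C4 holds the formyl group and a hydrogen, and the fluorine stays on a doubly bonded C3.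

The other path, the shift onto the substituted carbon, is drawn as `C[C@:7]1([CH:9]=O)[CH:4]=[CH:1][CH:5]=[C:3]1F>>C[C:7]1=[CH:4][CH:1]=[CH:5][C@@:3]1(F)[CH:9]=O`. The reactant in this drawing is the mirror image of the one drawn above, but either enantiomer can take either path. Here C9-C3 forms and C9-C7 breaks. C7-C4 and C5-C1 rise to double bonds, while C3-C5 and C1-C4 drop to single bonds. In this product, the fluorine and the formyl group sit on the same carbon, C3.

From the structures alone, what should one expect? The forecaster pictured both paths as one kind of event, with only the receiving carbon changed. The forecaster reasoned that the receiving carbon would have to act as a donor toward the carbonyl while the partial bond formed. It reasoned that C4 would do this easily. It thought that C3 would be a much poorer donor, because the fluorine would pull density strongly through the bonds. The forecaster also expected a structural cost at C3, which would carry both fluorine and the formyl group next to the methyl-bearing C7. The forecaster expected that the shift away from the group would have the lower barrier, by a moderate margin.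

Here the level is ωB97M-V/def2-TZVP//B3LYP-D3(BJ)/def2-SVP in the gas phase, energies are told in electronic energy and a barrier is measured from the reactant at its lowest located minimum, save where something else is named. Concerning the two barriers, the blind forecast that the shift away from the group path would have the lower barrier holds: the barrier in electronic energy above the reactant at its lowest located minimum at ωB97M-V/def2-TZVP//B3LYP-D3(BJ)/def2-SVP in the gas phase on the shift onto the substituted carbon path, 17.2 kcal/mol, is higher than that on the shift away from the group path, 14.9 kcal/mol. The blind forecast of 3.0 kcal/mol for the gap by which the shift away from the group path would lie below the other, both barriers taken in electronic energy above the reactant at its lowest located minimum at ωB97M-V/def2-TZVP//B3LYP-D3(BJ)/def2-SVP in the gas phase, came out 0.7 kcal/mol too large, which counts as a hit.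

Now walk each path up to its transition state. For the shift away from the group, the optimised structure has 1.85 Å for C9-C4 and 1.83 Å for C9-C7 at the transition state of the shift away from the group path. To speak of how far a bond has come, one convention is needed: the charges are IAO charges and the bond orders are of Wiberg's kind, in the IAO basis, at B3LYP-D3(BJ)/def2-SVP. With that in hand, C9-C7 and C9-C4 are about equally far along at the transition state of the shift away from the group path. On the other path, C9-C3 at the transition state of the shift onto the substituted carbon path, 1.90 Å, and C9-C7, 1.92 Å, are about the same. Seen along each path as a whole, the transition state is central in both paths.

Now for the verdict on the pair. The shift away from the group path is favoured over the shift onto the substituted carbon path, of the paths computed. In numbers, the barrier in electronic energy above the reactant at its lowest located minimum at ωB97M-V/def2-TZVP//B3LYP-D3(BJ)/def2-SVP in the gas phase of the shift away from the group path lies 2.3 kcal/mol below that of the shift onto the substituted carbon path. A second pair of barriers is worth setting beside that gap: the barrier in electronic energy above the reactant at its lowest located minimum at B3LYP-D3(BJ)/def2-SVP in the gas phase on the shift onto the substituted carbon path, 16.6 kcal/mol, is higher than that on the shift away from the group path, 13.6 kcal/mol. The products have their own energies as well: the reaction energy in electronic energy between the reactant and the product, each at its lowest located minimum at ωB97M-V/def2-TZVP//B3LYP-D3(BJ)/def2-SVP in the gas phase on the shift away from the group path, -2.5 kcal/mol, is lower than that on the shift onto the substituted carbon path, 2.1 kcal/mol.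

Next come the charges at the two saddle points. The two paths are about the same in the charge on C9 and the charge on C7, all at the transition state. The atom that takes up C9 is where the two paths part: the calculation has C4 with a charge of -0.16 e at the transition state of the shift away from the group path, and C3 with a charge of 0.28 e at the transition state of the shift onto the substituted carbon path.

Last, take the bond that breaks on both paths. In the computed structures, C9-C7 at the transition state of the shift onto the substituted carbon path, 1.92 Å, is longer than that bond at the transition state of the shift away from the group path, 1.83 Å.

Does the barrier go along with the C9-C7 distance at the transition state?

In this pair the lower barrier in electronic energy above the reactant at its lowest located minimum at ωB97M-V/def2-TZVP//B3LYP-D3(BJ)/def2-SVP in the gas phase goes with the shorter C9-C7 distance at the transition state.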